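The bond that has to break in `CC(C)(C)[C@@H:2]1[C:3](C)=[CH:4][S:9]1>>CC(C)(C)/[CH:2]=[C:3](\C)[CH:4]=[S:9]` is S9-C2, the ring bond between sulfur and the carbon that carries the tert-butyl group. The drawing shows further changes in bond order: C4-C3 drops to a single bond, C3-C2 rises to a double bond, and S9-C4 rises to a double bond. The drawn reactant holds a four-membered ring, and the drawn product is an open chain. The step drawn here, read from left to right, is a four-electron ring opening of a 2H-thiete.

How high is the barrier of this step, and from which point is it counted? How far does the number move with the level of theory and with the medium, and where does the step end in energy?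

As the convention for all that comes next, unless the sentence names something else, read every energy as electronic energy at ωB97M-V/def2-TZVP on geometries from B3LYP-D3(BJ)/def2-SVP in the gas phase and every barrier as measured from the reactant at its lowest located minimum. For the saddle point of the ring opening, the calculation finds a barrier of 29.9 kcal/mol at ωB97M-V/def2-TZVP//B3LYP-D3(BJ)/def2-SVP in the gas phase, in electronic energy, above the reactant at its lowest located minimum. The path also ends on the reactant side in a minimum of its own, and that minimum offers a second starting point for the count. Counted from there, the step has a barrier of 29.9 kcal/mol at ωB97M-V/def2-TZVP//B3LYP-D3(BJ)/def2-SVP in the gas phase, in electronic energy, above the minimum at the reactant end of the path.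

The level of theory comes next, on unchanged geometries. Side by side, the barrier in electronic energy above the reactant at its lowest located minimum in the gas phase, always with the saddle point and the minima on both sides as optimised at B3LYP-D3(BJ)/def2-SVP, comes to 24.0 kcal/mol at B3LYP-D3(BJ)/def2-SVP, 29.3 kcal/mol at M06-2X/6-31G(d), 28.4 kcal/mol at PBE0-D3(BJ)/def2-TZVP, 29.5 kcal/mol at ωB97X-D/def2-TZVP and 29.9 kcal/mol at ωB97M-V/def2-TZVP. The comparisons start from the level of the geometries themselves. In the first of them, going from B3LYP-D3(BJ)/def2-SVP to M06-2X/6-31G(d)//B3LYP-D3(BJ)/def2-SVP, in electronic energy in the gas phase, raises the barrier, counted from the reactant at its lowest located minimum, by 5.3 kcal/mol. In the second, going from B3LYP-D3(BJ)/def2-SVP to PBE0-D3(BJ)/def2-TZVP//B3LYP-D3(BJ)/def2-SVP, in electronic energy in the gas phase, raises the barrier, counted from the reactant at its lowest located minimum, by 4.4 kcal/mol. In the third, going from B3LYP-D3(BJ)/def2-SVP to ωB97X-D/def2-TZVP//B3LYP-D3(BJ)/def2-SVP, in electronic energy in the gas phase, raises the barrier, counted from the reactant at its lowest located minimum, by 5.5 kcal/mol.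

The medium comes last, with four continuum treatments to compare. For the first solvent, at B3LYP-D3(BJ)/def2-SVP, in electronic energy, a conductor-like polarizable continuum model of acetonitrile in place of the gas phase lowers the barrier, counted from the reactant at its lowest located minimum, by 1.6 kcal/mol, while at B3LYP-D3(BJ)/def2-SVP, in electronic energy, the SMD (solvation model based on density) continuum model of acetonitrile in place of the gas phase lowers the barrier, counted from the reactant at its lowest located minimum, by 1.8 kcal/mol. For the second solvent, at B3LYP-D3(BJ)/def2-SVP, in electronic energy, a conductor-like polarizable continuum model of toluene in place of the gas phase moves the barrier, counted from the reactant at its lowest located minimum, by 0.8 kcal/mol: the two values count as about the same, while at B3LYP-D3(BJ)/def2-SVP, in electronic energy, the SMD (solvation model based on density) continuum model of toluene in place of the gas phase lowers the barrier, counted from the reactant at its lowest located minimum, by 1.1 kcal/mol.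

The open question is where the step leads. The step ends with a -0.5 kcal/mol reaction energy at B3LYP-D3(BJ)/def2-SVP in the gas phase, in electronic energy, between the minima at the two ends of the path. The same step ends with a 4.7 kcal/mol reaction energy at ωB97M-V/def2-TZVP//B3LYP-D3(BJ)/def2-SVP in the gas phase, in electronic energy, between the minima at the two ends of the path.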